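Bonds to make and break in `FC(F)[C:5]1=[C:9](C(F)(F)F)[O:10][C:1](=[O:6])[C:4]1=[O:3]>>[O+:6]#[C-:1].FC(F)[C:5]([C:9](C(F)(F)F)=[O:10])=[C:4]=[O:3]`: nothing new to make between atoms that start apart, and two to break, O10-C1 and C1-C4. As drawn, from left to right, this step is a loss of carbon monoxide from a furan-2,3-dione to an alpha-oxoketene. The reactant is a five-membered ring of C1, C4, C5, C9 and O10. C1 carries O6 and C4 carries O3, each as a carbonyl oxygen, so the two carbonyl carbons sit side by side in the ring, joined by C1-C4. O10 is the ring oxygen, bonded to C1 and C9. C5 and C9 are the two ends of the ring double bond; C5 bears the difluoromethyl group and C9 the trifluoromethyl group. C1 leaves with O6 as carbon monoxide, drawn with a triple bond, a negative formal charge on C1 and a positive one on O6. In the open chain, C5-C9 drops to a single bond. O10-C9 rises to a double bond, a new carbonyl next to the trifluoromethyl group. C4-C5 rises to a double bond, which gives C4 two double bonds, one to O3 and one to C5. Barriers are heights above the reactant at its lowest located minimum; all barriers rest on electronic energies from B3LYP-D3(BJ)/def2-SVP; every structure stays as optimised in the gas phase; a solvent model changes the energy alone. For this step a barrier of 24.7 kcal/mol in the gas phase stands beside one of 26.4 kcal/mol in a conductor-like polarizable continuum model of acetonitrile; the shift with the change of medium is +1.7 kcal/mol. Across the 368 steps counted in this class, the shifts centre on a median of +3.1 kcal/mol, with eight of ten inside +1.8 kcal/mol to +3.7 kcal/mol; this step, itself counted, lies below that span. As for a further step of this class, the estimate of the barrier in the conductor-like model of acetonitrile is the value in the gas phase plus 3.1 kcal/mol; the margin on that is 1.3 kcal/mol, the farthest that the span runs from its median; the margin is as wide as the shift scatters in the class and says nothing of a model's accuracy. For the step at hand, 24.7 kcal/mol plus 3.1 kcal/mol gives 27.8 kcal/mol; the barrier computed in the conductor-like model of acetonitrile is 26.4 kcal/mol, a distance of 1.4 kcal/mol, outside the margin; without the 3.1 kcal/mol of the rule the gap is 1.7 kcal/mol.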